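`C[C:8](C)=[N+:2]=[N-:1].C[C:7](C=O)=[CH2:6]>>C[C:8]1(C)[N:2]=[N:1][CH2:6][C@@:7]1(C)C=O`

`C[C:8](C)=[N+:2]=[N-:1].C[C:7](C)=[CH2:6]>>C[C:8]1(C)[N:2]=[N:1][CH2:6][C:7]1(C)C`

One class holds both reactions shown: taken from left to right as drawn, either one is a 1,3-dipolar cycloaddition of a diazo compound to an alkene.

Both the formyl member and the methyl member start from the same diazo compound on the left-hand side: C8 carries two methyl groups and is doubly bonded to N2, which is doubly bonded to the terminal N1, with a formal positive charge on N2 and a formal negative charge on N1. Beside it stands an alkene with the double bond C7-C6, in which C6 is a methylene end and C7 carries one methyl group and a second group. The right-hand side of each reaction is one molecule with a five-membered ring of C8, N2, N1, C6 and C7. Two bonds are new there: C8-C7 forms, and N1-C6 forms. No link between two atoms is gone: C8-N2 drops to a single bond, C7-C6 drops to a single bond, and the formal charges on N2 and N1 are absent. The one group that is changed is the second group on C7: a formyl group in the formyl member, a methyl group in the methyl member. On either side it is bonded directly to C7, an atom whose bonds change: a member of the double bond on the left, a ring atom joined to C8 and C6 on the right.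

Only the level changes; the reaction energies stay electronic and in the gas phase; two reaction energies within 1.0 kcal/mol of each other are too close to call; otherwise the more negative one is named as the lower; at neither level is a structure relaxed again: reactants and products stand as optimised at B3LYP-D3(BJ)/def2-SVP; either member's reaction energy is a difference between the separate, relaxed molecules of the two sides: right-hand side less left-hand side. At B3LYP-D3(BJ)/def2-SVP the formyl member shows a reaction energy of -28.7 kcal/mol, the methyl member one of -31.2 kcal/mol; the difference comes to 2.5 kcal/mol, and the lower value belongs to the methyl member. At ωB97M-V/def2-TZVP the reaction energy of the formyl member is -36.7 kcal/mol and that of the methyl member -39.2 kcal/mol; the methyl member's reaction energy is the lower of the two, by 2.5 kcal/mol. On paper, the methyl member's reaction forwards and the formyl member's backwards add up to an exchange, whose energy is the methyl member's reaction energy less the formyl member's. On going from B3LYP-D3(BJ)/def2-SVP to ωB97M-V/def2-TZVP the reaction energy of the formyl member shifts by -8.0 kcal/mol, the one of the methyl member by -8.0 kcal/mol; the difference is -2.5 kcal/mol both times: unchanged to the tenth. From 154 reactions of this class 134 pairs were formed and counted: one reaction energy shifts by 5.8 kcal/mol and a pair's difference by 0.5 kcal/mol (median sizes); in eight pairs out of ten the difference changes by 1.3 kcal/mol at most; a lower member is named at B3LYP-D3(BJ)/def2-SVP in 94 pairs; at ωB97M-V/def2-TZVP that member stays lower in 79, gives way in none, and the call is too close in 15; the pairs counted for the class include this pair. Given a further pair from this class, estimate the difference at ωB97M-V/def2-TZVP by the one at B3LYP-D3(BJ)/def2-SVP; eight times out of ten the two lie within 1.3 kcal/mol; of the 94 ranked pairs the ranking survives in 79; single reaction energies are shifted at least twice as much, 5.8 kcal/mol against 0.5 kcal/mol in the median; the accuracy of either level is not what these counts test. In this pair the difference is the same to the tenth at both settings, within the rule's 1.3 kcal/mol; and the methyl member keeps the lower reaction energy from B3LYP-D3(BJ)/def2-SVP to ωB97M-V/def2-TZVP.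

How often such an estimate holds was counted on some computed cases of the class; for further cases it may hold less often.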